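Look at the atoms that must react. In `CC[C:1]#[N+:3][CH2-:2]` the nitrile carbon C1 carries an ethyl group and is bonded to N3, and N3 holds the bare methylene end C2, which bears the formal negative charge. In `CC[CH:6]=[C:8](C)C` the double bond joins C6 to C8: C6 carries an ethyl group and one hydrogen, while C8 carries two methyl groups and no hydrogen.

What has to be known before anything else? Which end meets which. C1 and C2 each need a new partner and the alkene offers two ends, so two ways of closing a ring exist. In the path named methyl-bearing carbon at substituted carbon, drawn as `CC[C:1]#[N+:3][CH2-:2].CC[CH:6]=[C:8](C)C>>CC[C:1]1=[N:3][CH2:2][C@@H:6](CC)[C:8]1(C)C`, C1-C8 and C2-C6 form. In the path named methyl-bearing carbon at unsubstituted carbon, drawn as `CC[C:1]#[N+:3][CH2-:2].CC[CH:6]=[C:8](C)C>>CC[C:1]1=[N:3][CH2:2][C:8](C)(C)[C@H:6]1CC`, C1-C6 and C2-C8 form. Each drawn product holds a five-membered ring. C8 with its two methyl groups stands beside C1 in one product and beside C2 in the other. In both, C6-C8 drops to a single bond and C1-N3 drops from a triple to a double bond.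

What should pick one pairing over the other? The forecaster reasoned that the frontier orbitals of the nitrile ylide would concentrate on C1. It thought that the alkene would carry its larger coefficient on the less substituted C6. The forecaster reasoned that C1 should therefore bond to C6. The forecaster argued that the ethyl group on C1 should sit badly beside the two methyl groups of C8 and that the bare C2 should reach C8 with less trouble. The forecaster expected that the methyl-bearing carbon at unsubstituted carbon path would have the lower barrier.

Now the barriers. The level is ωB97M-V/def2-TZVP//B3LYP-D3(BJ)/def2-SVP in the gas phase, the energies are given in electronic energy and a barrier is counted from the separated molecules, unless something else is named. The blind forecast that the methyl-bearing carbon at unsubstituted carbon path would have the lower barrier does not hold: the barrier in electronic energy above the separated molecules at ωB97M-V/def2-TZVP//B3LYP-D3(BJ)/def2-SVP in the gas phase on the methyl-bearing carbon at unsubstituted carbon path, 10.3 kcal/mol, and that on the methyl-bearing carbon at substituted carbon path, 9.6 kcal/mol, are about the same.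

A pair of barrier heights leaves the structures behind them still to be seen. What has to be looked at is how each saddle point holds its two forming bonds. Start with the pairing of C1 with C8: C1-C8 at the transition state of the methyl-bearing carbon at substituted carbon path, 2.39 Å, is shorter than C2-C6, 2.53 Å. The next measure needs a definition: the bond orders are of Wiberg's kind, in the IAO basis, at B3LYP-D3(BJ)/def2-SVP. Does a gap in length carry over to a gap in bond order? For the bond at C1, C1-C8 has covered 24% of the way to its product bond order at the transition state of the methyl-bearing carbon at substituted carbon path. For the bond at C2, C2-C6 has covered 24% of the way to its product bond order. At the transition state of the methyl-bearing carbon at substituted carbon path, C2-C6 and C1-C8 are about equally far along.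

One pairing is a single case, and the other has to be tested in the same way. Now the pairing of C1 with C6: C1-C6 at the transition state of the methyl-bearing carbon at unsubstituted carbon path, 2.40 Å, is shorter than C2-C8, 2.51 Å. At C1, C1-C6 has covered 24% of the way to its product bond order at the transition state of the methyl-bearing carbon at unsubstituted carbon path. At C2, C2-C8 has covered 24% of the way to its product bond order. At the transition state of the methyl-bearing carbon at unsubstituted carbon path, C1-C6 and C2-C8 are about equally far along.

Where on the way from the separate molecules to the ring do these saddle points stand? The transition state is early in both paths.

Could the products tell the two paths apart? The reaction energy in electronic energy between the separate, relaxed molecules of the two sides at ωB97M-V/def2-TZVP//B3LYP-D3(BJ)/def2-SVP in the gas phase on the methyl-bearing carbon at unsubstituted carbon path, -76.3 kcal/mol, and that on the methyl-bearing carbon at substituted carbon path, -76.9 kcal/mol, are about the same.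

One check remains on the same optimised structures: the barrier in electronic energy above the separated molecules at B3LYP-D3(BJ)/def2-SVP in the gas phase on the methyl-bearing carbon at unsubstituted carbon path, 7.2 kcal/mol, and that on the methyl-bearing carbon at substituted carbon path, 6.8 kcal/mol, are about the same.

What is left to ask is the size of the gap between the two barriers themselves. In the calculation, the barrier in electronic energy above the separated molecules at ωB97M-V/def2-TZVP//B3LYP-D3(BJ)/def2-SVP in the gas phase of the methyl-bearing carbon at substituted carbon path and that of the methyl-bearing carbon at unsubstituted carbon path lie 0.7 kcal/mol apart, which counts as about the same. The methyl-bearing carbon at substituted carbon path and the methyl-bearing carbon at unsubstituted carbon path lie too close to name a winner.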